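The case under discussion, `CC[C:6]#[N+:9][CH2-:2].Clc1cccc([C:8]#[N:3])c1>>CC[C:6]1=[N:9][CH2:2][N:3]=[C:8]1c1cccc(Cl)c1`, has an ethyl group on C6 and, on C8, a phenyl ring whose chlorine stands meta to the cyano group. The step drawn here, read from left to right, is a 1,3-dipolar cycloaddition of a nitrile ylide to a cyano group.

The left side holds two separate molecules. One is the nitrile ylide `[CH2-:2][N+:9]#[C:6]CC`, which carries its formal positive charge on N9 and its formal negative charge on C2, a methylene end with two hydrogens. The other is the benzonitrile `[N:3]#[C:8]c1cccc(Cl)c1`, whose cyano group consists of C8 and N3, joined by a triple bond; N3 is the terminal atom of that group and bears no substituent. The right side holds one molecule, `CCC1=NCN=C1c1cccc(Cl)c1`, a five-membered ring with two nitrogen atoms and no formal charge.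

Two bonds are new on the product side. C6-C8 forms between the ethyl-bearing carbon of the ylide and the aryl-bearing carbon of the cyano group, and these two substituents now stand on adjacent ring carbons. C2-N3 forms between the methylene end and the cyano nitrogen. As drawn, no bond between two atoms is gone entirely. C8-N3 drops to a double bond. The carbon-nitrogen triple bond of the ylide is drawn as a double bond in the ring, and the formal charges on N9 and C2 are gone.

The geometries, the harmonic frequencies and the energies all come from one level, B3LYP-D3(BJ)/def2-SVP in the gas phase; each reaction energy is the difference between the separate, relaxed molecules of the two sides: what the product side has, less what the reactant side has; the class is one in which two molecules become one. For this step the calculation gives a reaction energy of -63.3 kcal/mol in electronic energy and of -58.0 kcal/mol with zero-point energy: its correction is +5.3 kcal/mol. The correction is a change in zero-point energy, the energy that every vibration keeps even at absolute zero: one molecule made from two has more vibrations than the two had together. Leaving the class aside and counting all 30,156 computed steps in which two molecules become one, none larger than 28 non-hydrogen atoms, the middle one of the corrections is +4.5 kcal/mol; four in five stay between +3.4 kcal/mol and +5.6 kcal/mol; a step of an unknown class can go by the rule by the count of molecules: add 4.5 kcal/mol to its electronic reaction energy, with a margin of 1.1 kcal/mol. That count is mostly of cycloadditions, though, and a whole class of any kind can lie outside its margin. Within the class, over 54 counted steps, the correction has its median at +5.3 kcal/mol; +5.0 kcal/mol to +5.9 kcal/mol holds four of five; this step lies inside that range. The class's rule gives a further step's reaction energy with zero-point energy as its electronic reaction energy plus 5.3 kcal/mol, and its margin is 0.6 kcal/mol, that range's farthest reach from its median, which covers at least four in five of the counted steps; both margins are on the correction between the two kinds of energy, neither on the level's own error. This step by the count of molecules: -58.8 kcal/mol, against -58.0 kcal/mol from the calculation, a gap of 0.8 kcal/mol, inside the count's margin of 1.1 kcal/mol. The class's rule on this step: -63.3 kcal/mol plus 5.3 kcal/mol gives -58.0 kcal/mol, which is the computed value to the tenth; on this step the class's rule is the closer of the two.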